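Start with what you can read off the drawing: in `COC(OC)[C:2](=[O:3])[SiH3:6]>>COC(OC)[C:2][O:3][SiH3:6]`, a silyl group and a dimethoxymethyl group sit on C2, the carbonyl carbon of the left side. The step drawn here, read from left to right, is a 1,2-shift of silicon from carbon to oxygen in an acylsilane. What are the two molecules? On the left you have the acylsilane `COC(OC)[C:2](=[O:3])[SiH3:6]`, with C2 double-bonded to O3 and Si6 carrying three hydrogens. Its dimethoxymethyl group is one carbon bearing two methoxy groups and a hydrogen. On the right you have `COC([C:2][O:3][SiH3:6])OC`, a carbene with a silyloxy group: C2 is drawn with two bonds and no hydrogen. Which bond is new on the product side? Si6-O3 forms, and O3 stands between C2 and Si6. Which bond is gone? Si6-C2 breaks. And the carbonyl? C2-O3 drops to a single bond. The geometries, the harmonic frequencies and the energies all come from one level, B3LYP-D3(BJ)/def2-SVP in the gas phase; each reaction energy is the difference between the reactant and the product, each at its lowest located minimum: what the product side has, less what the reactant side has; throughout this class one molecule becomes another; 298.15 K, every species an ideal gas at 1 atm. In electronic energy the reaction energy is 38.7 kcal/mol, in free energy 37.0 kcal/mol: this step's correction comes to -1.7 kcal/mol. -1.1 kcal/mol is the entropy term by itself: with the count of molecules unchanged, translation carries over and rotation nearly so; the remaining -0.6 kcal/mol of the correction comes from zero-point energy and thermal enthalpy. For the 14,077 computed steps of whatever class in which one molecule becomes another, the largest with 26 non-hydrogen atoms, 0.0 kcal/mol is the median correction, and from -1.7 kcal/mol to +2.8 kcal/mol lie four in five; so a step of no known class is estimated by its electronic reaction energy unchanged, with 2.8 kcal/mol as the margin. Within the class, over 105 counted steps, the correction has its median at -0.8 kcal/mol; -1.5 kcal/mol to -0.1 kcal/mol holds four of five; this step lies under that range. The reaction energy in free energy of a further step of this class is estimated by its electronic reaction energy less 0.8 kcal/mol, the margin being 0.7 kcal/mol (how far that range reaches from its median); a margin here is on the correction alone, not on the reaction energy's own accuracy. This step by the coarser rule: 38.7 kcal/mol unchanged, against 37.0 kcal/mol from the calculation, a gap of 1.7 kcal/mol, inside that rule's margin of 2.8 kcal/mol. The class's rule on this step: 38.7 kcal/mol less 0.8 kcal/mol gives 37.9 kcal/mol, 0.9 kcal/mol from the computed 37.0 kcal/mol, outside the class's margin of 0.7 kcal/mol; here the class's rule comes nearer. B3LYP-D3(BJ)/def2-SVP puts this step's electronic reaction energy too high: on the same geometries ωB97M-V/def2-TZVP gives +31.1 kcal/mol.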